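`CCC[S:5][O:6][CH2:3][C:2]#[C:9]C`

The ring of reacting atoms at the saddle point has five members, S5, O6, C3, C2 and C9, in this reaction: `CCC[S:5][O:6][CH2:3][C:2]#[C:9]C>>CCC[S@@:5]([C:9](C)=[C:2]=[CH2:3])=[O:6]`. As drawn, from left to right, this step is a [2,3]-sigmatropic rearrangement of a propargylic sulfenate to an allenyl sulfoxide.

Start with the reactant, `C[C:9]#[C:2][CH2:3][O:6][S:5]CCC`. A propyl chain stands on S5, and S5 carries a single bond to O6. O6 is joined by a single bond to C3, a methylene carbon. C3 is bonded to C2, and C2 is tied to C9 by a triple bond. C9 carries a methyl group. The atoms S5, O6, C3, C2 and C9 make up an open chain, with S5 and C9 as its two ends. Neither the propyl chain nor the methyl group has a bond that changes. Reactant and product are isomers: no atom is added or removed, and both structures are drawn neutral, with no formal charges.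

One bond forms and one breaks. C9-S5 forms and joins the two ends of the chain. C3-O6 breaks, and C3 no longer holds an oxygen. Three further bonds change order: C2-C3 rises to a double bond, C9-C2 drops from a triple bond to a double bond, and O6-S5 rises to a double bond. O6 stays bonded to S5 throughout, and C2 stays bonded to both C3 and C9.

In the product, `[CH2:3]=[C:2]=[C:9](C)[S@@:5](=[O:6])CCC`, S5 bears the propyl chain, the doubly bonded O6 and C9, and it is drawn as a stereocentre. C9, C2 and C3 now form an allene, with the methyl group and S5 on C9 and a methylene end at C3.

B3LYP-D3(BJ)/def2-SVP, gas phase, for energies, geometries and harmonic frequencies alike; in this class one molecule passes through the saddle point, and both barriers count from the reactant at its lowest located minimum. Zero-point energy is what a molecule's vibrations keep at absolute zero; a barrier takes in its change from starting point to saddle point. A correction of -1.3 kcal/mol leads from 22.1 kcal/mol in electronic energy to 20.8 kcal/mol with zero-point energy. Four in five of 66 counted reactions of the class show a correction from -1.8 kcal/mol to -1.3 kcal/mol, median -1.5 kcal/mol. What to try on a further reaction of the class: take off 1.5 kcal/mol, allow a margin of 0.3 kcal/mol; at least four cases in five stayed inside that. Here: 22.1 kcal/mol less 1.5 kcal/mol leaves 20.6 kcal/mol, against 20.8 kcal/mol computed: 0.2 kcal/mol apart, inside the margin.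

How often such an estimate holds was counted on some computed cases of the class; for further cases it may hold less often.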